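Question: how high is the barrier of the step `Clc1ccc(/[CH:8]=[CH:2]/[CH2:7][B:9](Cl)Cl)cc1>>Clc1ccc([C@H:8]([B:9](Cl)Cl)[CH:2]=[CH2:7])cc1`, and what does its transition state look like?

A forecaster answering this from the drawing alone could see both structures, the bonds that change, the level of theory and the medium; it could see no number from the calculation. On the left, B9 carries two chlorines and is bonded to the methylene carbon C7, C7 is joined to C2, and C2 is double-bonded to C8, which bears the para-chlorophenyl ring. On the right, B9 is bonded to C8, which now also carries the ring and C2, and C7 is the terminal methylene carbon of a vinyl group. So B9-C8 forms and B9-C7 breaks, while C2-C8 drops to a single bond and C7-C2 rises to a double bond. As drawn, from left to right, this step is a 1,3-borotropic shift of an allylboron compound.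

The forecaster pictured a compact arrangement of B9, C7, C2 and C8, with boron bridging the two end carbons of the allyl fragment. It reasoned that the empty p orbital on boron would overlap with the pi bond while the old boron-carbon bond was being broken. The forecaster argued that lone-pair donation from the two chlorines would blunt the Lewis acidity of boron and weaken this bridging. The forecaster reasoned that the ring would stabilise the reactant by conjugation with the double bond, so the product should lie somewhat higher. It thought that the ring would also help at the transition state by stabilising partial positive character at C8. The forecaster judged that the barrier would be raised by the chlorines and partly eased by the ring. Both partial bonds to the boron, which the forecaster mistakenly took to be weakly acidic although an organodichloroborane is a strong Lewis acid, were expected to be long and nearly equal. The forecaster expected B9-C8 to be marginally the shorter of the two. It reasoned that the uphill drift of the step would pull the transition state slightly toward the product. The forecaster concluded that the transition state would be central.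

For the energies, energies are given in electronic energy at ωB97M-V/def2-TZVP//B3LYP-D3(BJ)/def2-SVP in the gas phase, unless something else is named, and a barrier is counted from the minimum at the reactant end of the path. The calculation gives a barrier in electronic energy above the minimum at the reactant end of the path at ωB97M-V/def2-TZVP//B3LYP-D3(BJ)/def2-SVP in the gas phase that comes to 22.5 kcal/mol. The blind forecast of 18.0 kcal/mol for the barrier in electronic energy above the minimum at the reactant end of the path at ωB97M-V/def2-TZVP//B3LYP-D3(BJ)/def2-SVP in the gas phase came out 4.5 kcal/mol too low. The step as a whole comes with a 4.5 kcal/mol reaction energy in electronic energy between the minima at the two ends of the path at ωB97M-V/def2-TZVP//B3LYP-D3(BJ)/def2-SVP in the gas phase. The path has a single stage.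

Next comes the geometry of the saddle point, beginning with the bond that is being broken. The optimised structures have B9-C7 at 1.57 Å at the reactant end of the path and B9-C7 at 1.90 Å at the transition state. The forecast of 2.20 Å for B9-C7 came out 0.30 Å too long. The bond being made appears in the computed path with B9-C8 at 1.75 Å and B9-C8 at 1.58 Å at the product end of the path. The blind forecast of 2.18 Å for B9-C8 at the transition state came out 0.43 Å too long.

For the bonding at the saddle point, by bond order is meant the Wiberg bond order in the IAO basis, by charge the IAO charge, at B3LYP-D3(BJ)/def2-SVP. The two bonds to boron stand at a B9-C8 bond order of 0.63 at the transition state and a B9-C7 bond order of 0.51. The carbon frame of the allyl unit shows a C7-C2 bond order of 1.35 and a C2-C8 bond order of 1.16. In terms of progress, B9-C8 has made 66% of its change in bond order, and B9-C7 has made 48% of its change in bond order. At the transition state, B9-C7 is less advanced than B9-C8, with a synchronicity of 0.85 at the transition state. On average the two forming and breaking bonds stand at 57% of their change in bond order at the transition state. The blind forecast that the transition state would be central holds: the saddle point is central.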